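`C/[N+:8]([O-:4])=[CH:2]/c1ccccc1F.C[C:1]1=[CH:6]C1`

The ring of atoms where the bonds change has five members: C2, N8, O4, C1 and C6. I write the step out: `C/[N+:8]([O-:4])=[CH:2]/c1ccccc1F.C[C:1]1=[CH:6]C1>>C[N:8]1[O:4][C@:1]2(C)C[C@@H:6]2[C@H:2]1c1ccccc1F`. On the left, N8 is bonded to C2 by a double bond and to O4 by a single one. O4 carries the negative charge and N8 the positive one. C2 bears a fluorophenyl ring, and N8 bears a methyl group. In the partner, C1 and C6 are the double bond of a three-membered ring, and C1 bears a methyl group. Two bonds must form: C2-C6 and O4-C1. C2-N8 drops to a single bond. C6-C1 drops to a single bond. The product keeps the three-membered ring and holds a new five-membered ring that shares C1 and C6 with it.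

As drawn, from left to right, this step is a 1,3-dipolar cycloaddition of a nitrone to an alkene. The ring that holds the reacting double bond sits under the dipole's middle atom, and the group on that ring's reacting carbon points away from that atom.

I have three questions. How high is the saddle point above the two molecules? How far does that height move from one kind of energy to the next? Where does the step end?

I need a reference before I quote anything: the level is ωB97M-V/def2-TZVP//B3LYP-D3(BJ)/def2-SVP in the gas phase, the energies are given in electronic energy and a barrier is counted from the separated molecules, unless something else is named. I start from the bare electronic energy, and the calculation gives a barrier of 9.3 kcal/mol above the separated molecules, in electronic energy at ωB97M-V/def2-TZVP//B3LYP-D3(BJ)/def2-SVP in the gas phase. Zero-point energy is the vibrational energy that a molecule keeps even in its lowest vibrational state. I put that term in and arrive at a barrier of 10.3 kcal/mol above the separated molecules, in electronic energy with zero-point energy at ωB97M-V/def2-TZVP//B3LYP-D3(BJ)/def2-SVP in the gas phase. The barrier, counted from the separated molecules, moves by 1.0 kcal/mol when electronic energy with zero-point energy takes the place of electronic energy at B3LYP-D3(BJ)/def2-SVP in the gas phase: the two values count as about the same. Enthalpy comes next, and I write down a barrier of 9.7 kcal/mol above the separated molecules, in enthalpy at ωB97M-V/def2-TZVP//B3LYP-D3(BJ)/def2-SVP in the gas phase.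

Free energy is the next kind, with every mode harmonic, and I arrive at a barrier of 23.3 kcal/mol above the separated molecules, in free energy (harmonic, 1 atm) at ωB97M-V/def2-TZVP//B3LYP-D3(BJ)/def2-SVP in the gas phase. The barrier, counted from the separated molecules, rises by 14.0 kcal/mol when free energy (harmonic, 1 atm) takes the place of electronic energy at B3LYP-D3(BJ)/def2-SVP in the gas phase. I now treat the low modes after Grimme, and I reach a barrier of 23.8 kcal/mol above the separated molecules, in free energy (low modes after Grimme, 1 atm) at ωB97M-V/def2-TZVP//B3LYP-D3(BJ)/def2-SVP in the gas phase.

The standard state is the last thing I change. Back with harmonic modes, I reach a barrier of 21.4 kcal/mol above the separated molecules, in free energy (harmonic, 1 M) at ωB97M-V/def2-TZVP//B3LYP-D3(BJ)/def2-SVP in the gas phase. With the low modes after Grimme again, I reach a barrier of 21.9 kcal/mol above the separated molecules, in free energy (low modes after Grimme, 1 M) at ωB97M-V/def2-TZVP//B3LYP-D3(BJ)/def2-SVP in the gas phase.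

Where does the step lead? I take the two ends of the path now. The step shows a reaction energy that comes to -37.1 kcal/mol between the minima at the two ends of the path, in electronic energy at B3LYP-D3(BJ)/def2-SVP in the gas phase. It shows a reaction energy that comes to -45.7 kcal/mol between the minima at the two ends of the path, in electronic energy at ωB97M-V/def2-TZVP//B3LYP-D3(BJ)/def2-SVP in the gas phase.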